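`C/[CH:4]=[CH:1]/[N:5]=[C:8]=O>>C[C@H:4]1[N:5]2[C:8](=O)[C@@H:1]21`

Drawn on the left is an open chain: a methyl group, a carbon-carbon double bond, and an isocyanate group bound through its nitrogen to the alkene. Drawn on the right is a bicycle of two fused rings that keeps the carbonyl group. Two bonds form, C1-C8 and C4-N5. Of the two alkene carbons, the nitrogen and the isocyanate carbon, whose charge changes most on the way to the transition state?

In e, and in the order reactant end of the path, transition state, product end, the labelled atoms bear these IAO charges, at B3LYP-D3(BJ)/def2-SVP: C1 -0.04, -0.12, -0.12; C4 -0.14, 0.07, 0.02; N5 -0.27, -0.34, -0.30; C8 0.50, 0.42, 0.44.

C4 is the alkene carbon that bears the methyl group, the carbon of the double bond that is not bound to nitrogen in the open chain. In the calculation, among the labelled atoms C4 has become more positive by 0.21 e on the way to the transition state, more than any other.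

The Wiberg bond orders (IAO basis, at B3LYP-D3(BJ)/def2-SVP) of the bonds that change, again at the reactant end of the path, the transition state and the product end: C1-C8 0.01, 0.80, 0.98; C4-N5 0.04, 0.40, 0.93; C1-C4 1.84, 1.37, 1.00; C1-N5 1.08, 0.64, 0.76; N5-C8 1.96, 1.38, 1.06.

C1-C8 joins the nitrogen-bearing alkene carbon to the carbon of the isocyanate group, and C4-N5 joins the methyl-bearing carbon to the nitrogen. By the computed bond orders, at the transition state C1-C8, which forms, has gone through 81% of its change in bond order, the most among the bonds that form or break, and C4-N5, which forms, through 41%, the least.

The synchronicity at the transition state is 0.67: it is counted only over the bonds that form or break (C1-C8 and C4-N5), not over those that only change their order, and 1 would mean that all of them have gone through the same share of their change in bond order.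

C4-N5 makes up 81% of the stretching of the two forming bonds in the transition state's imaginary mode (398i cm-1): the largest share.

Two of the changing bonds end at C4: the new bond to nitrogen and the bond to its alkene neighbour, drawn double in the chain and single in the bicycle.

Added up over the changing bonds that end at one atom, the Wiberg orders at the reactant end of the path, at the transition state and at the product end come to: C4 (C4-N5 and C1-C4): 1.88, 1.77, 1.93, lowest at the transition state.

For the closure of both rings of the bicycle in the same step, the calculation finds a 68.0 kcal/mol barrier in electronic energy above the minimum at the reactant end of the path at ωB97M-V/def2-TZVP//B3LYP-D3(BJ)/def2-SVP in the gas phase.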